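`C/[CH:7]=[N+:3](/C)[O-:1].CCC[C:4]#[C:6]C`

The ring in which the bonds change holds five atoms at the saddle point, O1, N3, C7, C6 and C4, and they come from two molecules: `C/[CH:7]=[N+:3](/C)[O-:1].CCC[C:4]#[C:6]C>>CCC[C:4]1=[C:6](C)[C@@H:7](C)[N:3](C)[O:1]1`. The step drawn here, read from left to right, is a 1,3-dipolar cycloaddition of a nitrone to an alkyne.

In the left-hand molecule, C7 carries a hydrogen and a methyl group and is doubly bonded to N3. N3 carries a methyl group and the positive charge, and O1, bonded to N3, carries the negative charge. In the right-hand molecule, C4 and C6 are triply bonded; C4 carries the propyl group and C6 a methyl group. Two bonds form: C7-C6 and O1-C4. C7-N3 drops to a single bond, and C6-C4 is drawn as a double bond in the product.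

The saddle point and the minima on both sides were optimised at B3LYP-D3(BJ)/def2-SVP, and every other level here is a single point on those structures. How high is the barrier at the geometry's own level, and what reaction energy goes with it? Here the level is B3LYP-D3(BJ)/def2-SVP in the gas phase, energies are told in electronic energy and a barrier is measured from the separated molecules, save where something else is named. The calculation finds a barrier that comes to 11.7 kcal/mol in electronic energy above the separated molecules at B3LYP-D3(BJ)/def2-SVP in the gas phase. For the whole step it has a -47.2 kcal/mol reaction energy in electronic energy between the separate, relaxed molecules of the two sides at B3LYP-D3(BJ)/def2-SVP in the gas phase.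

What does B3LYP/6-31G(d) give on these structures? This level yields a barrier that comes to 19.6 kcal/mol in electronic energy above the separated molecules at B3LYP/6-31G(d)//B3LYP-D3(BJ)/def2-SVP in the gas phase. The whole step then carries a -40.4 kcal/mol reaction energy in electronic energy between the separate, relaxed molecules of the two sides at B3LYP/6-31G(d)//B3LYP-D3(BJ)/def2-SVP in the gas phase. Going from B3LYP-D3(BJ)/def2-SVP to B3LYP/6-31G(d)//B3LYP-D3(BJ)/def2-SVP, in electronic energy in the gas phase, raises the barrier, counted from the separated molecules, by 7.9 kcal/mol.

Staying with that basis set, what does B3LYP-D3(BJ)/6-31G(d) give? Its answer is a barrier that comes to 11.0 kcal/mol in electronic energy above the separated molecules at B3LYP-D3(BJ)/6-31G(d)//B3LYP-D3(BJ)/def2-SVP in the gas phase. With it comes a -48.9 kcal/mol reaction energy in electronic energy between the separate, relaxed molecules of the two sides at B3LYP-D3(BJ)/6-31G(d)//B3LYP-D3(BJ)/def2-SVP in the gas phase. Going from B3LYP-D3(BJ)/def2-SVP to B3LYP-D3(BJ)/6-31G(d)//B3LYP-D3(BJ)/def2-SVP, in electronic energy in the gas phase, moves the barrier, counted from the separated molecules, by 0.7 kcal/mol: the two values count as about the same.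

Another level on that basis set is M06-2X/6-31G(d). Where does it place this saddle point? On those geometries it yields a barrier that comes to 13.6 kcal/mol in electronic energy above the separated molecules at M06-2X/6-31G(d)//B3LYP-D3(BJ)/def2-SVP in the gas phase. For the step as a whole there is a -53.1 kcal/mol reaction energy in electronic energy between the separate, relaxed molecules of the two sides at M06-2X/6-31G(d)//B3LYP-D3(BJ)/def2-SVP in the gas phase. Going from B3LYP-D3(BJ)/def2-SVP to M06-2X/6-31G(d)//B3LYP-D3(BJ)/def2-SVP, in electronic energy in the gas phase, raises the barrier, counted from the separated molecules, by 1.9 kcal/mol.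

Next comes ωB97X-D/def2-SVP. What does this level make of the step? The calculation has a barrier that comes to 14.5 kcal/mol in electronic energy above the separated molecules at ωB97X-D/def2-SVP//B3LYP-D3(BJ)/def2-SVP in the gas phase. Beside it stands a -52.5 kcal/mol reaction energy in electronic energy between the separate, relaxed molecules of the two sides at ωB97X-D/def2-SVP//B3LYP-D3(BJ)/def2-SVP in the gas phase. Going from B3LYP-D3(BJ)/def2-SVP to ωB97X-D/def2-SVP//B3LYP-D3(BJ)/def2-SVP, in electronic energy in the gas phase, raises the barrier, counted from the separated molecules, by 2.8 kcal/mol.

What remains is ωB97M-V/def2-TZVP. What does it give for the saddle point and for the step? On these structures it yields a barrier that comes to 16.8 kcal/mol in electronic energy above the separated molecules at ωB97M-V/def2-TZVP//B3LYP-D3(BJ)/def2-SVP in the gas phase. The two sides of the step are then separated by a -48.0 kcal/mol reaction energy in electronic energy between the separate, relaxed molecules of the two sides at ωB97M-V/def2-TZVP//B3LYP-D3(BJ)/def2-SVP in the gas phase. Going from B3LYP-D3(BJ)/def2-SVP to ωB97M-V/def2-TZVP//B3LYP-D3(BJ)/def2-SVP, in electronic energy in the gas phase, raises the barrier, counted from the separated molecules, by 5.1 kcal/mol.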